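`COC(=O)Oc1ccccc1-[n:7]1[n:9][n:6][c:5](C)[n:2]1`

The phenyl ring on N7 bears an oxygen-linked ester group at its neighbouring ring carbon, and C5 carries a methyl group. The reactant holds a five-membered ring of four nitrogens and one carbon. Within that ring, N7 is bonded to N9 and N2, while C5 is bonded to N6 and N2. The step as drawn is `COC(=O)Oc1ccccc1-[n:7]1[n:9][n:6][c:5](C)[n:2]1>>COC(=O)Oc1ccccc1[N-:7][N+:2]#[C:5]C.[N:9]#[N:6]`. Two ring bonds break, C5-N6 and N7-N9. N9 and N6 leave as dinitrogen, and N7, N2 and C5 remain joined as a chain with the aryl group at N7 and the methyl group at C5. As drawn, from left to right, this step is a loss of dinitrogen from a 2-substituted tetrazole to a nitrile imine.

The forecaster reasoned that the ring's stabilisation and two sigma bonds would have to be given up, and that the incipient triple bond of dinitrogen would repay only part of this at the transition state. The forecaster expected the aryl group on N7 to spread the developing negative charge and the methyl group on C5 to ease the developing positive end, and it judged the barrier on that balance. N7-N9 was expected to lengthen first because a nitrogen-nitrogen single bond should be weaker than C5-N6, which should keep double-bond character in the ring. The forecaster pictured one concerted path with a single transition state and no intermediate. The transition state should sit midway because the ring's stabilisation should be largely lost and the triple bond only partly formed before the energy crests.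

Here the level is B3LYP-D3(BJ)/def2-SVP in the gas phase, energies are told in electronic energy and a barrier is measured from the minimum at the reactant end of the path, save where something else is named. Charges are IAO charges and bond orders are Wiberg bond orders in the IAO basis. The ring bonds to watch are C5-N6 and N7-N9: the point at 1% of the stretch of the path in which the bonds change has an electronic energy at B3LYP-D3(BJ)/def2-SVP in the gas phase of 8.5 kcal/mol above the minimum at the reactant end of the path, with 1.37 Å for C5-N6 (bond order 1.28), 1.42 Å for N7-N9 (1.17).

Which of the two ring bonds changes first? The blind forecast that N7-N9 would change before C5-N6 along the path holds: along the path N7-N9 changes before C5-N6. Bond by bond, N7-N9 is half changed at 32% of the stretch of the path in which the bonds change, while C5-N6 is half changed at 54% of that stretch.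

Where on this stretch does the transition state lie? The transition state lies at 59% of that stretch. As to its position, the blind forecast that the transition state would be central does not hold: judged by how far the bond changes have come at the transition state, 67% on average (under 40% early, over 60% late), the transition state is late; the per cent of the stretch says where it lies on the way, which is another measure. The blind forecast that the path would run in one stage holds: the path has a single stage.

How high is the crest? The calculation gives a barrier of 42.9 kcal/mol at ωB97M-V/def2-TZVP//B3LYP-D3(BJ)/def2-SVP in the gas phase, in electronic energy, above the minimum at the reactant end of the path. The energy profile of the path itself has a barrier of 34.9 kcal/mol at B3LYP-D3(BJ)/def2-SVP in the gas phase, in electronic energy, above the minimum at the reactant end of the path. The blind forecast of 37.0 kcal/mol for the barrier in electronic energy above the minimum at the reactant end of the path at B3LYP-D3(BJ)/def2-SVP in the gas phase was 2.1 kcal/mol too high.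

Back at C5-N6 and N7-N9, the point at 74% of the stretch of the path in which the bonds change has an electronic energy at B3LYP-D3(BJ)/def2-SVP in the gas phase of 31.0 kcal/mol above the minimum at the reactant end of the path, with 2.02 Å for C5-N6 (bond order 0.27), 2.28 Å for N7-N9 (0.18). From the point at 74% of that stretch the energy has 17.3 kcal/mol yet to fall to the minimum at the product end of the path. The step carries a 13.7 kcal/mol reaction energy at B3LYP-D3(BJ)/def2-SVP in the gas phase, in electronic energy, between the minima at the two ends of the path.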